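`C[C:8]1=[C:9](c2ccc(C#N)cc2)[CH2:4][C:7](=[O:2])[CH2:3]1`

Two bonds have to break here, C4-C7 and C3-C7, and we write the step out in full: `C[C:8]1=[C:9](c2ccc(C#N)cc2)[CH2:4][C:7](=[O:2])[CH2:3]1>>C[C:8]([C:9](c1ccc(C#N)cc1)=[CH2:4])=[CH2:3].[C-:7]#[O+:2]`. Both bonds end at C7, the carbonyl carbon, which carries O2. The ring on the left has five members, with a methyl group on C8 and a cyanophenyl group on C9. On the right that ring is gone: C7 and O2 stand apart as carbon monoxide, and an open chain of four carbons remains. We read the drawing along that chain. C4-C9 rises to a double bond, C8-C3 rises to a double bond, and C9-C8 drops to a single bond; off the chain, C7-O2 rises to a triple bond. As drawn, from left to right, this step is a cheletropic loss of carbon monoxide from a cyclic ketone to a diene.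

We look for one saddle point between these two sides, and we optimise it, along with the minima on both sides, at B3LYP-D3(BJ)/def2-SVP. Every other level on our board is a single point on those geometries. Two questions stand open. How high is the saddle point above the reactant? And how far does that number differ from one level to the next? What follows is electronic energy at B3LYP-D3(BJ)/def2-SVP in the gas phase wherever nothing else is named, with each barrier counted from the reactant at its lowest located minimum.

We take the shifts before the barriers themselves, writing them down one level at a time on the left of the board. Set against B3LYP-D3(BJ)/def2-SVP, B3LYP/6-31G(d)//B3LYP-D3(BJ)/def2-SVP moves the barrier, counted from the reactant at its lowest located minimum, by 0.1 kcal/mol, which counts as about the same, both in electronic energy in the gas phase. On the next line of the board, set against B3LYP-D3(BJ)/def2-SVP, M06-2X/6-311+G(d,p)//B3LYP-D3(BJ)/def2-SVP moves the barrier, counted from the reactant at its lowest located minimum, by 0.8 kcal/mol, which counts as about the same, both in electronic energy in the gas phase.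

Now the barriers, in the same order of levels, with the geometry's own level at the head of the column. The column opens with a barrier in electronic energy above the reactant at its lowest located minimum at B3LYP-D3(BJ)/def2-SVP in the gas phase that comes to 55.8 kcal/mol. The next line carries a barrier in electronic energy above the reactant at its lowest located minimum at B3LYP/6-31G(d)//B3LYP-D3(BJ)/def2-SVP in the gas phase that comes to 55.7 kcal/mol. Then comes a barrier in electronic energy above the reactant at its lowest located minimum at M06-2X/6-311+G(d,p)//B3LYP-D3(BJ)/def2-SVP in the gas phase that comes to 55.0 kcal/mol. The column closes with a barrier in electronic energy above the reactant at its lowest located minimum at M06-2X/6-31G(d)//B3LYP-D3(BJ)/def2-SVP in the gas phase that comes to 56.9 kcal/mol.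

One more column belongs on the board, for the two sides of the reaction, the ketone on the left and the diene with carbon monoxide on the right. Now the reaction energies, in the same order. We open this column with a reaction energy of 32.5 kcal/mol in electronic energy between the separate, relaxed molecules of the two sides at B3LYP-D3(BJ)/def2-SVP in the gas phase. The next line carries a reaction energy of 29.2 kcal/mol in electronic energy between the separate, relaxed molecules of the two sides at B3LYP/6-31G(d)//B3LYP-D3(BJ)/def2-SVP in the gas phase. Then comes a reaction energy of 25.7 kcal/mol in electronic energy between the separate, relaxed molecules of the two sides at M06-2X/6-311+G(d,p)//B3LYP-D3(BJ)/def2-SVP in the gas phase. The board ends with a reaction energy of 30.3 kcal/mol in electronic energy between the separate, relaxed molecules of the two sides at M06-2X/6-31G(d)//B3LYP-D3(BJ)/def2-SVP in the gas phase.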